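Question: propene and a formamide whose nitrogen carries two amino groups can react by three four-centre channels; which bonds change in each, how far have they come at each saddle point, and how high are the barriers?

The reactants are `C=[CH:6]C` and `N[N:2](N)[CH:3]=O`. In propene, C6 is the inner alkene carbon; it bears a methyl group, the hydrogen H6 and the double bond to the methylene end. In the amide, C3 is the formyl carbon, bonded to oxygen, to one hydrogen and to N2, and N2 bears two amino groups.

Channel 2 reads `C=[CH:6]C.N[N:2](N)[CH:3]=O>>C=[C:6](C)[N:2](N)N.O=[CH2:3]`. H6-C3 forms and C6-N2 forms, while C6-H6 breaks and N2-C3 breaks; the products are an enamine-like triazane and formaldehyde. Channel 3 reads `C=[CH:6]C.N[N:2](N)[CH:3]=O>>C=[C:6](C)[CH:3]=O.N[NH:2]N`. The same two bonds break, but here the partners are exchanged: C6-C3 forms and H6-N2 forms. Channel 1 reads `C[CH:6]=[CH2:8].NN(N)[CH:3]=O>>C[CH2:6][CH2:8][C:3](=O)N(N)N`, with labels of its own. The formyl hydrogen is now H3 and the methylene end is C8. C6-H3 forms, C8-C3 forms and C3-H3 breaks, and the product is one molecule with the amide nitrogen kept on C3. In each channel the reacting atoms form a ring of four atoms at the transition state.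

The forecaster reasoned that channel 1 breaks the weakest of the carbon-hydrogen bonds on offer and leaves the amide carbon-nitrogen bond alone, so it expected that channel to have the smallest barrier. The forecaster argued that channels 2 and 3 both give up a stronger vinylic carbon-hydrogen bond and an amide bond with partial double-bond character. Between these two, it reasoned that the nitrogen lone pair would take up the hydrogen readily in channel 3. The forecaster thought the carbonyl carbon a poor acceptor of hydrogen, so channel 2 should come out highest.

As a convention for what comes next, unless something else is named, an energy here is an electronic energy at B3LYP-D3/TZVP in the gas phase, and a barrier is counted from the separate reactants, each as the data set optimised it on its own. The energies are the RGD1 data set's own, at B3LYP-D3/TZVP; the set assigned each saddle point to its reaction with a trained classifier and reports no path followed from any of them at a DFT level; bond orders and charges are ours, at B3LYP-D3(BJ)/def2-SVP on the data set's geometries. On the ranking, the blind forecast that the barriers would rise in the order channel 1, channel 3 and channel 2 holds: in rising order of the barrier in electronic energy at B3LYP-D3/TZVP in the gas phase (above the separate reactants, each as the data set optimised it on its own): channel 1, 60.2 kcal/mol; channel 3, 62.4 kcal/mol; channel 2, 74.5 kcal/mol.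

For two of the barriers told, the barrier in electronic energy at B3LYP-D3/TZVP in the gas phase (above the separate reactants, each as the data set optimised it on its own) of channel 3 lies 2.2 kcal/mol above that of channel 1. No winner is named among these channels: the data set holds further channels from this reactant that are not told here.

Now the saddle points, one at a time. On the measure of progress, the bond orders are of Wiberg's kind, in the IAO basis, at B3LYP-D3(BJ)/def2-SVP on the data set's geometries. The optimised saddle point of channel 2 has lengths of 1.56 Å for H6-C3 and 1.61 Å for C6-N2 and 1.27 Å for C6-H6 and 1.61 Å for N2-C3 at the transition state of channel 2. Among its forming bonds, C6-N2 has made 67% of its change in bond order, and H6-C3 has made 31% of its change in bond order. For the two breaking bonds, C6-H6 has made 40% of its change in bond order, and N2-C3 has made 41% of its change in bond order. As to its position, the transition state of channel 2 is central.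

Channel 3 shows lengths of 1.99 Å for C6-C3 and 1.26 Å for H6-N2 and 1.43 Å for C6-H6 and 1.63 Å for N2-C3 at the transition state of channel 3. For the bonds to hydrogen, C6-H6 has made 64% of its change in bond order, and H6-N2 has made 50% of its change in bond order. At carbon C3, at the transition state of channel 3, C6-C3 and N2-C3 are about equally far along. Here too, the transition state of channel 3 is central.

In channel 1 the calculation finds lengths of 1.70 Å for C6-H3 and 1.69 Å for C8-C3 and 1.19 Å for C3-H3 at the transition state of channel 1. For the new carbon-carbon bond, C8-C3 has made 71% of its change in bond order. For the hydrogen H3, C6-H3 has made 20% of its change in bond order, and C3-H3 has made 25% of its change in bond order. In this case the transition state of channel 1 is early.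

Now the reaction energies: in rising order of the reaction energy in electronic energy at B3LYP-D3/TZVP in the gas phase (between the molecules of the two sides, each as the data set optimised it on its own): channel 1, -30.1 kcal/mol; channel 3, 5.9 kcal/mol; channel 2, 17.9 kcal/mol. Does the reaction energy go along with the barrier here? Among the three channels, the reaction energy rises with the barrier in electronic energy at B3LYP-D3/TZVP in the gas phase.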